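Start with the groups at the reacting atoms, and you can read them straight off this drawing: `C[Si](C)(C)[C:8](=[CH2:1])[CH2:4][O:3][S@@:5](C)=O>>C[Si](C)(C)[C:8]([CH2:1][S@:5](C)(=O)=[O:3])=[CH2:4]`. The step drawn here, read from left to right, is a [2,3] rearrangement of an allyl sulfinate to an allyl sulfone. What sits where? C8 carries a trimethylsilyl group and stands between two methylene carbons, C1 and C4. C1 is the terminal carbon of the double bond to C8. C4 carries O3, and O3 links it to S5. And what does S5 carry in the reactant? It bears a methyl group and a terminal oxygen, drawn with a double bond. Now, which bonds change, and between which atoms? C1-S5 forms, and the sulfur ends up on the carbon that was the terminal alkene carbon. C4-O3 breaks. C8-C4 rises to a double bond, and C1-C8 drops to a single bond. O3-S5 rises to a double bond, which gives S5 two double-bonded oxygens in the product, beside its methyl group and C1. What shape do the reacting atoms take at the saddle point? There they form a ring of five atoms. No structure was relaxed in a solvent model: each such model acts on the gas-phase geometries as they are; the zero of every barrier is the reactant at its lowest located minimum; the level is B3LYP-D3(BJ)/def2-SVP throughout, and the kind of energy is electronic. For this step the calculation gives a barrier of 33.7 kcal/mol in the gas phase and of 32.1 kcal/mol in a conductor-like polarizable continuum model of toluene: the change of medium shifts the barrier by -1.6 kcal/mol. Taking the 96 counted steps of the class together, this change of medium moves the barrier by -1.7 kcal/mol in the median; -2.4 kcal/mol to -1.4 kcal/mol covers eight of ten steps; this step belongs to those counted and lies within that span. With a further step of the class in view, the barrier in the conductor-like model of toluene is estimated as the one in the gas phase less 1.7 kcal/mol; the margin that goes with the estimate is 0.7 kcal/mol, the span's greatest distance from the median; no error of a continuum model is in that margin, only the spread of the shift. Worked through for this step, 33.7 kcal/mol less 1.7 kcal/mol equals 32.0 kcal/mol; the calculation in the conductor-like model of toluene gives 32.1 kcal/mol, and that leaves 0.1 kcal/mol, inside the margin; had nothing been taken off, 1.6 kcal/mol would lie between the two.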